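The bonds we have to make stand in the drawing on the board, `Fc1c(F)c(F)c([N:5]=[N+:3]=[N-:7])c(F)c1F.C/[CH:6]=[CH:1]\[N+](=O)[O-]>>C[C@H:6]1[N:5](c2c(F)c(F)c(F)c(F)c2F)[N:3]=[N:7][C@H:1]1[N+](=O)[O-]`: N5-C6 and N7-C1. N5 is the azide nitrogen that carries the ring with five fluorines, and N7 is the terminal nitrogen of that azide. C6 is the alkene carbon that bears the methyl group, and C1 is the alkene carbon that bears the nitro group. Nothing is drawn as breaking outright, yet C6-C1 and N5-N3 each drop to a single bond. Once both new bonds stand, N5, N3, N7, C1 and C6 make up a five-membered ring, with the methyl group on C6, the nitro group on C1 and the fluorinated aryl ring on N5. As drawn, from left to right, this step is a 1,3-dipolar cycloaddition of an azide to an alkene.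

We look for one saddle point connecting these two sides. It and the minima on both sides are optimised at B3LYP-D3(BJ)/def2-SVP, and every other level on our board is a single point on those geometries. Two things stay open. How high does the barrier stand at the geometry's own level? And how far does that number differ from one level to the next? One convention for everything that comes: unless the sentence names something else, read every energy as electronic energy at B3LYP-D3(BJ)/def2-SVP in the gas phase and every barrier as measured from the separated molecules.

We begin with the shifts, and with a pair of levels on one basis set that the geometry's own level does not use. Set against B3LYP-D3(BJ)/def2-SVP, B3LYP/6-31G(d)//B3LYP-D3(BJ)/def2-SVP raises the barrier, counted from the separated molecules, by 7.1 kcal/mol; both barriers are in electronic energy in the gas phase. The second of that pair comes next: set against B3LYP-D3(BJ)/def2-SVP, B3LYP-D3(BJ)/6-31G(d)//B3LYP-D3(BJ)/def2-SVP lowers the barrier, counted from the separated molecules, by 1.3 kcal/mol; both barriers are in electronic energy in the gas phase. Now we swap only the basis set of the geometry's own level: set against B3LYP-D3(BJ)/def2-SVP, B3LYP-D3(BJ)/def2-TZVP//B3LYP-D3(BJ)/def2-SVP raises the barrier, counted from the separated molecules, by 4.0 kcal/mol; both barriers are in electronic energy in the gas phase. Then we keep its basis set and swap the functional: set against B3LYP-D3(BJ)/def2-SVP, PBE0-D3(BJ)/def2-SVP//B3LYP-D3(BJ)/def2-SVP moves the barrier, counted from the separated molecules, by 0.2 kcal/mol: the two values count as about the same; both barriers are in electronic energy in the gas phase. Last on the board, functional and basis set both differ from the geometry's own level: set against B3LYP-D3(BJ)/def2-SVP, ωB97X-D/def2-TZVP//B3LYP-D3(BJ)/def2-SVP raises the barrier, counted from the separated molecules, by 7.9 kcal/mol; both barriers are in electronic energy in the gas phase.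

Now the barriers themselves, in the same order of levels, headed by the geometry's own: the barrier in electronic energy above the separated molecules in the gas phase, always with the saddle point and the minima on both sides as optimised at B3LYP-D3(BJ)/def2-SVP, comes to 10.7 kcal/mol at B3LYP-D3(BJ)/def2-SVP, 17.8 kcal/mol at B3LYP/6-31G(d), 9.4 kcal/mol at B3LYP-D3(BJ)/6-31G(d), 14.7 kcal/mol at B3LYP-D3(BJ)/def2-TZVP, 10.5 kcal/mol at PBE0-D3(BJ)/def2-SVP and 18.6 kcal/mol at ωB97X-D/def2-TZVP.

That leaves the other end of the path, the ring product against the starting molecules. Where does it lie at each level, taken in the same order? The calculation arrives at a -25.0 kcal/mol reaction energy in electronic energy between the separate, relaxed molecules of the two sides at B3LYP-D3(BJ)/def2-SVP in the gas phase. Next on the board comes a -18.0 kcal/mol reaction energy in electronic energy between the separate, relaxed molecules of the two sides at B3LYP/6-31G(d)//B3LYP-D3(BJ)/def2-SVP in the gas phase, and beside it stands a -26.3 kcal/mol reaction energy in electronic energy between the separate, relaxed molecules of the two sides at B3LYP-D3(BJ)/6-31G(d)//B3LYP-D3(BJ)/def2-SVP in the gas phase. The swap of basis set brings a -18.3 kcal/mol reaction energy in electronic energy between the separate, relaxed molecules of the two sides at B3LYP-D3(BJ)/def2-TZVP//B3LYP-D3(BJ)/def2-SVP in the gas phase. The swap of functional brings a -32.4 kcal/mol reaction energy in electronic energy between the separate, relaxed molecules of the two sides at PBE0-D3(BJ)/def2-SVP//B3LYP-D3(BJ)/def2-SVP in the gas phase. The final name on our board closes the list with a -25.6 kcal/mol reaction energy in electronic energy between the separate, relaxed molecules of the two sides at ωB97X-D/def2-TZVP//B3LYP-D3(BJ)/def2-SVP in the gas phase.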